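I read this the way I read any scheme, starting from the drawing: `N#Cc1ccc([N:6]=[N+:2]=[N-:7])cc1.O=[N+]([O-])[CH:3]=[CH2:8]>>N#Cc1ccc([N:6]2[N:2]=[N:7][C@H:3]([N+](=O)[O-])[CH2:8]2)cc1`. On the left, N6 of the azide is attached directly to a benzene ring, and that ring carries a cyano group at the para position. N2 in the middle of the azide bears the formal plus charge, and N7 at the far end bears the formal minus. On the alkene, C3 carries the nitro group and one hydrogen, while C8 is a bare methylene end.

On the right, two new bonds are drawn, N6-C8 and N7-C3, and C8-C3 and N6-N2 each drop to a single bond. The product is a five-membered ring. The nitrogen holding the aryl group ends up on the methylene end, and the carbon holding the nitro group ends up on the terminal nitrogen. C3 is drawn as a stereocentre in the product. The cyano group and the nitro group come through as drawn.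

As drawn, from left to right, this step is a 1,3-dipolar cycloaddition of an azide to an alkene.

The saddle point and the minima on both sides were optimised at B3LYP-D3(BJ)/def2-SVP, and every other level here is a single point on those geometries. Anyone planning to make this ring wants to ask two things. How high is the barrier? And how far does that figure differ when the same geometries go to another level? The setting, unless another is named: electronic energy, B3LYP-D3(BJ)/def2-SVP, the gas phase, with a barrier measured from the separated molecules. For these two molecules the calculation arrives at an 11.4 kcal/mol barrier in electronic energy above the separated molecules at B3LYP-D3(BJ)/def2-SVP in the gas phase. The first single point returns a 16.6 kcal/mol barrier in electronic energy above the separated molecules at B3LYP/6-31G(d)//B3LYP-D3(BJ)/def2-SVP in the gas phase. A second single point, again on those geometries, gives a 13.5 kcal/mol barrier in electronic energy above the separated molecules at PBE0-D3(BJ)/def2-TZVP//B3LYP-D3(BJ)/def2-SVP in the gas phase.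

The product side needs numbers of its own, because a chemist also asks what the finished ring is worth. For the ring as drawn, the optimised structures give a reaction energy of -26.7 kcal/mol in electronic energy between the separate, relaxed molecules of the two sides at B3LYP-D3(BJ)/def2-SVP in the gas phase. The first single point returns a reaction energy of -21.9 kcal/mol in electronic energy between the separate, relaxed molecules of the two sides at B3LYP/6-31G(d)//B3LYP-D3(BJ)/def2-SVP in the gas phase. The second returns a reaction energy of -29.9 kcal/mol in electronic energy between the separate, relaxed molecules of the two sides at PBE0-D3(BJ)/def2-TZVP//B3LYP-D3(BJ)/def2-SVP in the gas phase.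

Now back to the barrier, with each single point set beside the geometry's own level, in the same order as before. Going from B3LYP-D3(BJ)/def2-SVP to B3LYP/6-31G(d)//B3LYP-D3(BJ)/def2-SVP, in electronic energy in the gas phase, raises the barrier, counted from the separated molecules, by 5.2 kcal/mol. For the other single point, going from B3LYP-D3(BJ)/def2-SVP to PBE0-D3(BJ)/def2-TZVP//B3LYP-D3(BJ)/def2-SVP, in electronic energy in the gas phase, raises the barrier, counted from the separated molecules, by 2.1 kcal/mol.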